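Student: What barrier does the calculation give for `N[C:6](=O)[O:2]O.C[CH:7]=[CH2:3]>>C[C@H:7]([O:2]O)[CH2:3][C:6](N)=O`, and how much does that number depend on the level of theory?

Tutor: Begin with the bonds. C3-C6 and C7-O2 form, C6-O2 breaks, and C7-C3 drops to a single bond. Now read the structures atom by atom. In `N[C:6](=O)[O:2]O`, C6 carries the amino group, the carbonyl oxygen and O2, and O2 carries a second oxygen with its hydrogen. In `[CH2:3]=[CH:7]C`, C7 bears the methyl group and C3 is the methylene end of the double bond. In the product `C[C@@H:7]([CH2:3][C:6](N)=O)[O:2]O`, C3 is joined to C6, C7 is joined to O2, and the methyl group is still on C7. The two atoms of C6-O2 thus end up on the two carbons of C7-C3.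

At the saddle point the reacting atoms form a ring of four atoms. That saddle point and the minima on both sides were optimised at B3LYP-D3(BJ)/def2-SVP, and each other level here is a single point on those structures. Two questions are open. How high does the saddle point lie above the separated molecules? And how far does that number differ from one level to another on the same structures?

For the numbers that come, barriers are counted from the separated molecules; unless something else is named they are given in electronic energy, in the gas phase, at B3LYP-D3(BJ)/def2-SVP. Take the shifts before the barriers, and start with the level that shares the basis set of the optimisation. In electronic energy in the gas phase, the change from B3LYP-D3(BJ)/def2-SVP to B3LYP/def2-SVP//B3LYP-D3(BJ)/def2-SVP raises the barrier, counted from the separated molecules, by 5.2 kcal/mol. Now the level with another functional and another basis set. In electronic energy in the gas phase, the change from B3LYP-D3(BJ)/def2-SVP to M06-2X/def2-TZVP//B3LYP-D3(BJ)/def2-SVP raises the barrier, counted from the separated molecules, by 7.5 kcal/mol. With the shifts in hand, turn to the barriers themselves, in the same order of levels, with the geometry's own level at the head. Keeping the structures of the saddle point and of the minima on both sides as B3LYP-D3(BJ)/def2-SVP gave them, the barrier in electronic energy above the separated molecules in the gas phase is 49.0 kcal/mol at B3LYP-D3(BJ)/def2-SVP, 54.3 kcal/mol at B3LYP/def2-SVP and 56.5 kcal/mol at M06-2X/def2-TZVP.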